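A: The bonds to account for stand in `FC(F)(F)C(F)(F)[C:3](CCC/[CH:6]=[CH:5]/[CH:8]=[CH2:7])=[CH2:4]>>FC(F)(F)C(F)(F)[C@:3]12CCC[C@@H:6]1[CH:5]=[CH:8][CH2:7][CH2:4]2`. C7-C4 forms and C6-C3 forms.

B: And the double bonds as drawn?

A: C4-C3, C7-C8 and C5-C6 each drop to a single bond, and C8-C5 rises to a double bond.

B: What links the two reacting parts?

A: A chain of three methylene groups joins C3 to C6. C3 also carries the pentafluoroethyl group, and C4 and C7 are methylene ends. The product holds a six-membered ring fused to a five-membered ring. The step drawn here, read from left to right, is an intramolecular Diels-Alder reaction.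

B: Then these are open: how high is the barrier, how does that number move with the kind of energy, and how does it move with the level?

A: Barriers are counted from the reactant at its lowest located minimum; unless something else is named they are given in electronic energy, in the gas phase, at ωB97M-V/def2-TZVP//B3LYP-D3(BJ)/def2-SVP. The saddle point presents a barrier of 28.0 kcal/mol in electronic energy above the reactant at its lowest located minimum at ωB97M-V/def2-TZVP//B3LYP-D3(BJ)/def2-SVP in the gas phase.

B: That is the bare electronic energy. What comes first on top of it?

A: The saddle point then has a barrier of 28.8 kcal/mol in electronic energy with zero-point energy above the reactant at its lowest located minimum at ωB97M-V/def2-TZVP//B3LYP-D3(BJ)/def2-SVP in the gas phase.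

B: And enthalpy? Say first what it is.

A: The enthalpy of activation is the difference in enthalpy between the saddle point and the reactant, each with its zero-point and thermal energy on top of the electronic energy. The calculation puts it as a barrier of 27.4 kcal/mol in enthalpy above the reactant at its lowest located minimum at ωB97M-V/def2-TZVP//B3LYP-D3(BJ)/def2-SVP in the gas phase.

B: Free energy next, with every low mode left harmonic.

A: That treatment brings a barrier of 32.0 kcal/mol in free energy (harmonic, 1 atm) above the reactant at its lowest located minimum at ωB97M-V/def2-TZVP//B3LYP-D3(BJ)/def2-SVP in the gas phase.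

B: Now handle the low modes differently.

A: With that change the step shows a barrier of 30.8 kcal/mol in free energy (low modes after Grimme, 1 atm) above the reactant at its lowest located minimum at ωB97M-V/def2-TZVP//B3LYP-D3(BJ)/def2-SVP in the gas phase.

B: Last, the standard state, for both treatments.

A: The harmonic route arrives at a barrier of 32.0 kcal/mol in free energy (harmonic, 1 M) above the reactant at its lowest located minimum at ωB97M-V/def2-TZVP//B3LYP-D3(BJ)/def2-SVP in the gas phase. The Grimme route arrives at a barrier of 30.8 kcal/mol in free energy (low modes after Grimme, 1 M) above the reactant at its lowest located minimum at ωB97M-V/def2-TZVP//B3LYP-D3(BJ)/def2-SVP in the gas phase.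

B: Now keep the geometries and swap the level.

A: With the saddle point and the minima on both sides kept as optimised at B3LYP-D3(BJ)/def2-SVP, the barrier in electronic energy above the reactant at its lowest located minimum in the gas phase comes to 23.2 kcal/mol at B3LYP-D3(BJ)/def2-SVP, 23.5 kcal/mol at B3LYP-D3(BJ)/6-31G(d), 24.5 kcal/mol at M06-2X/6-31G(d), 26.8 kcal/mol at ωB97X-D/def2-SVP and 28.0 kcal/mol at ωB97M-V/def2-TZVP.

B: Set each against the geometry's own level, one at a time.

A: Set against B3LYP-D3(BJ)/def2-SVP, B3LYP-D3(BJ)/6-31G(d)//B3LYP-D3(BJ)/def2-SVP moves the barrier, counted from the reactant at its lowest located minimum, by 0.3 kcal/mol, which counts as about the same, both in electronic energy in the gas phase.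

B: The next?

A: Set against B3LYP-D3(BJ)/def2-SVP, M06-2X/6-31G(d)//B3LYP-D3(BJ)/def2-SVP raises the barrier, counted from the reactant at its lowest located minimum, by 1.3 kcal/mol, both in electronic energy in the gas phase.

B: And the third?

A: Set against B3LYP-D3(BJ)/def2-SVP, ωB97X-D/def2-SVP//B3LYP-D3(BJ)/def2-SVP raises the barrier, counted from the reactant at its lowest located minimum, by 3.6 kcal/mol, both in electronic energy in the gas phase.

B: Where does the step lead?

A: The step has a -28.8 kcal/mol reaction energy in electronic energy between the minima at the two ends of the path at B3LYP-D3(BJ)/def2-SVP in the gas phase. The step also has a -32.5 kcal/mol reaction energy in electronic energy between the minima at the two ends of the path at ωB97M-V/def2-TZVP//B3LYP-D3(BJ)/def2-SVP in the gas phase.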